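`C/[CH:9]=[CH:4]/[CH2:7][O:3]/[CH:8]=[CH:5]/c1ccc(Br)cc1`

Start with what hangs on the reacting atoms. C5 carries a para-bromophenyl ring and is doubly bonded to C8, and C8 sits on the ether oxygen O3. On the other side of O3 stands C7, a methylene group joined to C4. C4 is doubly bonded to C9, which bears a methyl group. The step as drawn is `C/[CH:9]=[CH:4]/[CH2:7][O:3]/[CH:8]=[CH:5]/c1ccc(Br)cc1>>C[C@H:9]([CH:4]=[CH2:7])[C@@H:5](c1ccc(Br)cc1)[CH:8]=[O:3]`.

The step drawn here, read from left to right, is a Claisen-type [3,3]-sigmatropic rearrangement of an allyl vinyl or allyl aryl ether, sulfide or amine.

C5-C9 is the new bond, and O3-C7 breaks. C8-O3 rises to a double bond, C7-C4 rises to a double bond, C5-C8 drops to a single bond and C4-C9 drops to a single bond. The product thus has an aldehyde at C8 and a terminal vinyl group at C4-C7. C9 keeps its methyl group and C5 keeps its aryl ring, now joined to each other. The path studied runs through a boat transition state, with O3, C7, C4, C9, C5 and C8 as its ring of six atoms.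

The forecaster reasoned that the boat would bring the methyl group and the aryl group close, and that this would add a penalty to the barrier of a plain aliphatic case. The forecaster reasoned that both substituents would favour a transition state with the carbon-oxygen bond stretched ahead of the forming carbon-carbon bond. The forecaster argued that the strong driving force of turning an enol ether into an aldehyde and a terminal alkene would keep the transition state near the middle of the path. It expected a single concerted stage with no intermediate.

Now for the path itself, where what follows is electronic energy at B3LYP-D3(BJ)/def2-SVP in the gas phase, with each barrier counted from the minimum at the reactant end of the path, wherever nothing else is named. The bond orders are of Wiberg's kind, in the IAO basis.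

Where does the transition state lie? 40% of the stretch of the path in which the bonds change lies before the transition state. The two bonds to watch are C5-C9 and O3-C7: 40% into the stretch of the path in which the bonds change, the electronic energy at B3LYP-D3(BJ)/def2-SVP in the gas phase stands at 26.8 kcal/mol above the minimum at the reactant end of the path; C5-C9 is 2.53 Å long (bond order 0.23), O3-C7 is 2.10 Å long (0.30).

For the climb to this saddle point, the calculation gives a barrier that comes to 33.9 kcal/mol above the minimum at the reactant end of the path, in electronic energy at ωB97M-V/def2-TZVP//B3LYP-D3(BJ)/def2-SVP in the gas phase. The path's own profile has a barrier that comes to 26.8 kcal/mol above the minimum at the reactant end of the path, in electronic energy at B3LYP-D3(BJ)/def2-SVP in the gas phase. The blind forecast of 32.0 kcal/mol for the barrier in electronic energy above the minimum at the reactant end of the path at B3LYP-D3(BJ)/def2-SVP in the gas phase proved 5.2 kcal/mol too high.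

How far have the two bonds come at the saddle point? The blind forecast that the transition state would be central holds: early or late is judged here by the bond orders: on average the two forming and breaking bonds have come 46% of their way at the transition state (early under 40%, late over 60%), which makes it central; the place on the way, in per cent of the stretch, is a second measure.

Do C5-C9 and O3-C7 change together, or one after the other? The blind forecast that O3-C7 would change before C5-C9 along the path holds: along the path O3-C7 changes before C5-C9. In the calculation, O3-C7 reaches half of its change at 28% of the stretch of the path in which the bonds change, and C5-C9 reaches half of its change at 63% of that stretch.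

How many stages does the path have? The blind forecast that the path would run in one stage holds: the path runs in one stage.

Look once more at C5-C9 and O3-C7: 98% into the stretch of the path in which the bonds change, the electronic energy at B3LYP-D3(BJ)/def2-SVP in the gas phase stands at 6.3 kcal/mol above the minimum at the reactant end of the path; C5-C9 is 1.71 Å long (bond order 0.86), O3-C7 is 2.63 Å long (0.01).

From the point at 98% of that stretch the energy has 16.0 kcal/mol yet to fall to the minimum at the product end of the path. The step has a -9.7 kcal/mol reaction energy between the minima at the two ends of the path, in electronic energy at B3LYP-D3(BJ)/def2-SVP in the gas phase.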